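What has to change between `[H]/N=[C:5]1\[C-:1](C)[C@H:2](C)[N@@H+:3]1O` and `[H]/N=[C:5](\[C:1](C)=[CH:2]/C)[NH:3]O`? As drawn, one bond goes: N3-C2 breaks, and with it the small ring of the reactant opens. The neighbouring bond C1-C2 rises to a double bond, so the formal negative charge on C1 and the formal positive charge on N3 both vanish from the drawing. C5 keeps its imine nitrogen, N3 keeps its hydroxyl group and its hydrogen, and each of C1 and C2 keeps its methyl group. The whole step is `[H]/N=[C:5]1\[C-:1](C)[C@H:2](C)[N@@H+:3]1O>>[H]/N=[C:5](\[C:1](C)=[CH:2]/C)[NH:3]O`. At the saddle point the reacting atoms form a ring of four atoms.

A sceptic asks at once what a barrier for this step means. From which point is it counted, in which kind of energy, and where do the geometries come from? The convention has to be fixed ahead of any number: unless something else is named, an energy here is an electronic energy at B3LYP-D3(BJ)/def2-SVP in the gas phase, and a barrier is counted from the minimum at the reactant end of the path. The saddle point and the minima on both sides were optimised there, and every other level is a single point on those geometries.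

How high is the climb out of the reactant minimum, and how does the answer depend on who is asked? According to the calculation, the barrier in electronic energy above the minimum at the reactant end of the path in the gas phase, always with the saddle point and the minima on both sides as optimised at B3LYP-D3(BJ)/def2-SVP, comes to 11.9 kcal/mol at B3LYP-D3(BJ)/def2-SVP, 15.0 kcal/mol at M06-2X/def2-TZVP and 13.9 kcal/mol at ωB97M-V/def2-TZVP.

What does the ring opening give back once the saddle point is passed? For the geometry's own level the calculation gives a reaction energy in electronic energy between the minima at the two ends of the path at B3LYP-D3(BJ)/def2-SVP in the gas phase that comes to -42.5 kcal/mol. The next level in line yields a reaction energy in electronic energy between the minima at the two ends of the path at M06-2X/def2-TZVP//B3LYP-D3(BJ)/def2-SVP in the gas phase that comes to -41.4 kcal/mol. The third yields a reaction energy in electronic energy between the minima at the two ends of the path at ωB97M-V/def2-TZVP//B3LYP-D3(BJ)/def2-SVP in the gas phase that comes to -41.3 kcal/mol.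

What remains to be known is the size of each move of the barrier away from the starting level. For the second level, set against B3LYP-D3(BJ)/def2-SVP, M06-2X/def2-TZVP//B3LYP-D3(BJ)/def2-SVP raises the barrier, counted from the minimum at the reactant end of the path, by 3.1 kcal/mol, both in electronic energy in the gas phase. For the third, set against B3LYP-D3(BJ)/def2-SVP, ωB97M-V/def2-TZVP//B3LYP-D3(BJ)/def2-SVP raises the barrier, counted from the minimum at the reactant end of the path, by 2.0 kcal/mol, both in electronic energy in the gas phase.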